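Look at the left side of `C/[N:4]=[CH:5]/[CH-:7][N+:2]#[C:9]c1cccc([N+](=O)[O-])c1>>C[n:4]1[cH:5][cH:7][n:2][c:9]1-c1cccc([N+](=O)[O-])c1` and go through the groups. A methyl group stands on N4, and N4 is doubly bonded to C5. C5 and C7 each carry one hydrogen, and C7 bears the formal negative charge. Next comes N2, with the formal positive charge, triply bonded to C9. And C9? It carries a phenyl ring with a nitro group on it. What has to happen? C9-N4 forms, and the chain closes on itself. The product on the right has a five-membered ring. The step drawn here, read from left to right, is a ring closure of a C-imidoyl nitrile ylide to an imidazole.

How high is the climb to that closure? From which point do you count it? Does the number move when you change the method or the surroundings? Let us fix the ground rules. The setting, unless another is named: electronic energy, ωB97M-V/def2-TZVP//B3LYP-D3(BJ)/def2-SVP, the gas phase, with a barrier measured from the reactant at its lowest located minimum. The climb to the saddle point comes out as a barrier of 2.9 kcal/mol above the reactant at its lowest located minimum, in electronic energy at ωB97M-V/def2-TZVP//B3LYP-D3(BJ)/def2-SVP in the gas phase.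

One molecule reacts here, with one species on the left of the arrow. Where else can you start the count? At the end of the path itself, and there the calculation finds a barrier of 2.9 kcal/mol above the minimum at the reactant end of the path, in electronic energy at ωB97M-V/def2-TZVP//B3LYP-D3(BJ)/def2-SVP in the gas phase.

Now keep the geometries and change the method. What does each one give? Keeping the structures of the saddle point and of the minima on both sides as B3LYP-D3(BJ)/def2-SVP gave them, the barrier in electronic energy above the reactant at its lowest located minimum in the gas phase is 1.9 kcal/mol at B3LYP-D3(BJ)/def2-SVP, 2.4 kcal/mol at B3LYP-D3(BJ)/6-31G(d), 2.2 kcal/mol at M06-2X/def2-TZVP, 1.8 kcal/mol at PBE0-D3(BJ)/def2-TZVP and 2.9 kcal/mol at ωB97M-V/def2-TZVP. Now take the comparisons one at a time. To begin with, from B3LYP-D3(BJ)/def2-SVP to B3LYP-D3(BJ)/6-31G(d)//B3LYP-D3(BJ)/def2-SVP the barrier, counted from the reactant at its lowest located minimum, moves by 0.5 kcal/mol: the two values count as about the same; both barriers are in electronic energy in the gas phase. Next, from B3LYP-D3(BJ)/def2-SVP to M06-2X/def2-TZVP//B3LYP-D3(BJ)/def2-SVP the barrier, counted from the reactant at its lowest located minimum, moves by 0.3 kcal/mol: the two values count as about the same; both barriers are in electronic energy in the gas phase. The third comparison runs the same way: from B3LYP-D3(BJ)/def2-SVP to PBE0-D3(BJ)/def2-TZVP//B3LYP-D3(BJ)/def2-SVP the barrier, counted from the reactant at its lowest located minimum, moves by 0.1 kcal/mol: the two values count as about the same; both barriers are in electronic energy in the gas phase.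

What happens when you surround the molecule with a continuum? You have two solvents here, each with two models. Take the first solvent: at B3LYP-D3(BJ)/def2-SVP, in electronic energy, a conductor-like polarizable continuum model of acetonitrile in place of the gas phase moves the barrier, counted from the reactant at its lowest located minimum, by 0.6 kcal/mol: the two values count as about the same. Its second model comes next: at B3LYP-D3(BJ)/def2-SVP, in electronic energy, the SMD (solvation model based on density) continuum model of acetonitrile in place of the gas phase moves the barrier, counted from the reactant at its lowest located minimum, by 0.7 kcal/mol: the two values count as about the same. Now turn to the other solvent: at B3LYP-D3(BJ)/def2-SVP, in electronic energy, a conductor-like polarizable continuum model of toluene in place of the gas phase moves the barrier, counted from the reactant at its lowest located minimum, by 0.4 kcal/mol: the two values count as about the same. Its second model completes the set: at B3LYP-D3(BJ)/def2-SVP, in electronic energy, the SMD (solvation model based on density) continuum model of toluene in place of the gas phase moves the barrier, counted from the reactant at its lowest located minimum, by 0.4 kcal/mol: the two values count as about the same.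

Where does the step lead? The step shows a reaction energy of -60.1 kcal/mol between the minima at the two ends of the path, in electronic energy at B3LYP-D3(BJ)/def2-SVP in the gas phase. The path ends with a reaction energy of -67.3 kcal/mol between the minima at the two ends of the path, in electronic energy at ωB97M-V/def2-TZVP//B3LYP-D3(BJ)/def2-SVP in the gas phase.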